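Faced with `CCC[N:9](C)C.C[CH:1](C)[Br:2]>>CCC[N+:9](C)(C)[CH:1](C)C.[Br-:2]`, the forecaster judged the nitrogen N9 a reasonably good nucleophile. The step drawn here, read from left to right, is a Menshutkin reaction (an amine with an alkyl halide). Partner A is `CCC[N:9](C)C`, which bears N9, and partner B is `C[CH:1](C)[Br:2]`, which bears C1 and Br2. In the drawing, N9 carries two methyl groups and a propyl chain, and C1 carries two methyl groups, one hydrogen and the bromine. Two bonds change: N9-C1 forms and C1-Br2 breaks. The neutral nitrogen of the left side has four carbon neighbours and a formal positive charge on the right side, and the bromine stands alone there as the anion.

The forecaster reasoned that the two methyl groups on C1 and the tertiary nitrogen would raise the barrier. It reasoned that two neutral partners would have to build up full opposite charges, and that the surrounding polar medium would lift only part of that burden. The forecaster expected C1-Br2 to stretch considerably at the transition state, and it thought that the secondary centre would push that stretch somewhat further. The forecaster reasoned that N9-C1 would still be long at that point because the charge separation would be only partly developed. The forecaster concluded that the transition state would be central because the breaking bond would have stretched considerably and the new bond would still be short of its final length.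

Turning from the structures to the calculation, the level is B3LYP-D3(BJ)/def2-TZVP//B3LYP-D3(BJ)/ma-def2-SVP (with p functions on hydrogen) in a conductor-like polarizable continuum model of acetonitrile and the energies are given in electronic energy, unless something else is named; a barrier is counted from the complex of the two partners; the geometries were optimised in that medium too. The frontier orbitals of the two partners are the first thing to read off. Partner A has the HOMO of partner A at -5.7 eV at B3LYP-D3(BJ)/ma-def2-SVP (with p functions on hydrogen) and the LUMO of partner A at 0.2 eV at B3LYP-D3(BJ)/ma-def2-SVP (with p functions on hydrogen). Partner B has the HOMO of partner B at -7.7 eV at B3LYP-D3(BJ)/ma-def2-SVP (with p functions on hydrogen) and the LUMO of partner B at -0.6 eV at B3LYP-D3(BJ)/ma-def2-SVP (with p functions on hydrogen). Setting the two possible pairings side by side, the gap from the HOMO of partner B to the LUMO of partner A at B3LYP-D3(BJ)/ma-def2-SVP (with p functions on hydrogen), 8.0 eV, is larger than the gap from the HOMO of partner A to the LUMO of partner B at B3LYP-D3(BJ)/ma-def2-SVP (with p functions on hydrogen), 5.1 eV.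

How many stages lie between the two ends of the reaction? The path has a single stage. Its saddle point has a single imaginary frequency of 291i cm-1. Of the stretching of the two forming and breaking bonds in the imaginary mode, N9-C1 makes up 55%.

How high is that saddle point? The calculation arrives first at a barrier in electronic energy above the separated molecules at B3LYP-D3(BJ)/ma-def2-SVP (with p functions on hydrogen) in a conductor-like polarizable continuum model of acetonitrile that comes to 6.4 kcal/mol. That figure divides into the cost of deforming each partner and the interaction between the deformed partners. The 0.8 kcal/mol of electronic energy to distort partner A, the 16.3 kcal/mol of electronic energy to distort partner B and the electronic interaction energy of -10.7 kcal/mol between them add up to the barrier of 6.4 kcal/mol in electronic energy above the separated molecules at B3LYP-D3(BJ)/ma-def2-SVP (with p functions on hydrogen) in a conductor-like polarizable continuum model of acetonitrile. The electronic distortion energy of partner B at B3LYP-D3(BJ)/ma-def2-SVP (with p functions on hydrogen) in a conductor-like polarizable continuum model of acetonitrile, 16.3 kcal/mol, is larger than that of partner A, 0.8 kcal/mol. The other figure for the climb is a barrier in electronic energy above the complex of the two partners at B3LYP-D3(BJ)/def2-TZVP//B3LYP-D3(BJ)/ma-def2-SVP (with p functions on hydrogen) in a conductor-like polarizable continuum model of acetonitrile that comes to 10.5 kcal/mol. The blind forecast of 24.5 kcal/mol for the barrier in electronic energy above the complex of the two partners at B3LYP-D3(BJ)/def2-TZVP//B3LYP-D3(BJ)/ma-def2-SVP (with p functions on hydrogen) in a conductor-like polarizable continuum model of acetonitrile came out 14.0 kcal/mol too high. The whole step carries a reaction energy in electronic energy between the minima at the two ends of the path at B3LYP-D3(BJ)/def2-TZVP//B3LYP-D3(BJ)/ma-def2-SVP (with p functions on hydrogen) in a conductor-like polarizable continuum model of acetonitrile that comes to -23.6 kcal/mol.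

How far apart do the reacting atoms stand at the saddle point? For the breaking bond, the optimised structures have C1-Br2 at 2.04 Å at the reactant end of the path and C1-Br2 at 2.59 Å at the transition state. The forecast of 2.45 Å for C1-Br2 came out 0.14 Å too short, which counts as a hit. The new bond, for its part, has N9-C1 at 1.56 Å at the product end of the path and N9-C1 at 2.51 Å at the transition state. The forecast of 2.15 Å for N9-C1 came out 0.36 Å too short.

The bonding at the saddle point remains to be read. The charges are IAO charges and the bond orders are of Wiberg's kind, in the IAO basis, at B3LYP-D3(BJ)/ma-def2-SVP (with p functions on hydrogen). The calculation assigns an N9-C1 bond order of 0.21 at the transition state and a C1-Br2 bond order of 0.42. N9-C1 has made 23% of its change in bond order, and C1-Br2 has made 54% of its change in bond order. The two forming and breaking bonds have made 39% of their change in bond order on average. As to where the saddle point lies along the path, the blind forecast that the transition state would be central does not hold: this is an early transition state.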